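On the left of `[H]/N=C(/N)[NH:2][O:5][CH2:4]C>>[H]/N=C(/N)[N@H+:2]([O-:5])[CH2:4]C`, N2 carries one hydrogen and is bonded to a carbon that also bears an imine group and an amino group, and its third neighbour is O5. O5 links N2 to C4, the methylene carbon of an ethyl group, which carries two hydrogens and a methyl group. Sorted by what happens to the bonds, this step stands with steps that start from one molecule, from two public data sets, recomputed alike, in which likewise a carbon-nitrogen bond forms and a carbon-oxygen bond breaks. For the class it counts which bonds change and which of them share an atom, nothing else in the molecule; no member has more than 10 non-hydrogen atoms. The reactant is ethoxyguanidine, an uncharged molecule in which an ethoxy group is attached through its oxygen to one guanidine nitrogen. Reactant and product are isomers, and no other molecule takes part in the step as drawn. The ethyl group changes its point of attachment from O5 to the neighbouring N2: C4-O5 breaks and C4-N2 forms. C4 is the atom shared by the two bonds that change, and O5 and N2, its old and new partners, are bonded to each other in the reactant. The new C4-N2 bond gives N2 four substituents and a formal positive charge, with its configuration specified in the drawing, and O5, now bonded to N2 alone, bears a formal negative charge. Gas phase, electronic energies, barriers from the minimum at the reactant end of the path; the geometries come from B3LYP-D3(BJ)/def2-SVP. The barrier of this step: 75.3 kcal/mol at B3LYP-D3(BJ)/def2-SVP; 74.7 kcal/mol at ωB97M-V/def2-TZVP; the move, -0.6 kcal/mol. In its class, 120 steps computed alike, the same change comes to -0.6 kcal/mol in the median and to between -2.1 kcal/mol and +3.6 kcal/mol in eight of ten: this step lies inside that span. Here the allowance outweighs the class's median move, -0.6 kcal/mol; take the barrier at B3LYP-D3(BJ)/def2-SVP of a next step computed alike and add the median of its class; the barrier at ωB97M-V/def2-TZVP should lie within 4.2 kcal/mol of that: in the class itself that held for eight of ten or more of the steps. With nothing added this step's barriers at B3LYP-D3(BJ)/def2-SVP and at ωB97M-V/def2-TZVP lie 0.6 kcal/mol apart; adding the median gives 74.7 kcal/mol and leaves 0.0 kcal/mol: within the allowance. The 120 steps counted include this step.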